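This case is best read outward from the drawn structures. In the reaction `O=c1o[cH:2][c:6](-c2ccccc2)[cH:5][cH:7]1.FC(F)[C:1]#[CH:9]>>O=C1O[C@@H:2]2[C:6](c3ccccc3)=[CH:5][C@H:7]1[C:1](C(F)F)=[CH:9]2`, C2 of the ring carries the ring oxygen and a hydrogen, C7 stands next to the carbonyl carbon, and the phenyl group sits on C6, beside C2. On the other partner, C1 bears the difluoromethyl group and C9 bears a hydrogen.

As drawn, from left to right, this step is a Diels-Alder reaction of a 2-pyrone with an alkyne.

As drawn, two bonds form: C7-C1 and C2-C9. The ring oxygen and the carbonyl carbon then make a bridge between C2 and C7 in the drawn product, and double bonds stand at C5-C6 and C1-C9 in that drawing.

The forecaster reasoned that the ring would be a modestly electron-poor partner and the alkyne a somewhat electron-poor one, with no matched pairing between them. It reasoned that alkynes would be poorer partners here than alkenes. It also thought that the ring would have to give up part of its stabilisation at the transition state. The forecaster concluded that these factors would push the barrier up. It reasoned that C2-C9 would suffer least from the difluoromethyl group. The forecaster expected C2-C9 to form first and C7-C1 to lag. It expected a central transition state. The path should pass a single saddle in one stage, with no intermediate.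

Now to the path itself: what follows is electronic energy at B3LYP-D3(BJ)/def2-SVP in the gas phase wherever nothing else is named, with each barrier counted from the complex of the two partners. The bond orders are of Wiberg's kind, in the IAO basis.

The atoms to watch on the climb are C7, C1, C2 and C9. At 26% of the stretch of the path in which the bonds change the electronic energy at B3LYP-D3(BJ)/def2-SVP in the gas phase is 19.9 kcal/mol above the complex of the two partners, with C7-C1 at 2.46 Å (bond order 0.14), C2-C9 at 2.30 Å (0.20).

Where does the transition state lie? The transition state lies at 38% of the stretch of the path in which the bonds change. On the position of this saddle, the blind forecast that the transition state would be central does not hold: judged by how far the bond changes have come at the transition state, 32% on average (under 40% early, over 60% late), the transition state is early; the per cent of the stretch says where it lies on the way, which is another measure.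

How high is the saddle? Recomputed on the same geometries, the step shows a barrier in electronic energy above the complex of the two partners at ωB97M-V/def2-TZVP//B3LYP-D3(BJ)/def2-SVP in the gas phase that comes to 24.1 kcal/mol. The path's own energies show a barrier in electronic energy above the complex of the two partners at B3LYP-D3(BJ)/def2-SVP in the gas phase that comes to 22.0 kcal/mol. The blind forecast of 27.0 kcal/mol for the barrier in electronic energy above the complex of the two partners at B3LYP-D3(BJ)/def2-SVP in the gas phase was 5.0 kcal/mol too high.

The same two bonds, C7-C1 and C2-C9, are the ones to read at the next point. At 51% of the stretch of the path in which the bonds change the electronic energy at B3LYP-D3(BJ)/def2-SVP in the gas phase is 19.2 kcal/mol above the complex of the two partners, with C7-C1 at 2.21 Å (bond order 0.43), C2-C9 at 1.99 Å (0.57). At 51% of that stretch the path is not yet at its end: the energy there lies 56.0 kcal/mol above the minimum at the product end of the path. The step as drawn carries a -36.8 kcal/mol reaction energy in electronic energy between the minima at the two ends of the path at B3LYP-D3(BJ)/def2-SVP in the gas phase.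

How many stages does the path have? The blind forecast that the path would run in one stage holds: the path has a single stage.

In what sequence do C2-C9 and C7-C1 change? The forecast that C2-C9 would change before C7-C1 along the path has the numbers leaning in its favour: they put C2-C9 ahead, though not by enough on every measure for a firm call.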